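Which bonds have to be made and broken in `[CH3:9][OH:8].FC(F)(F)[C:3](c1ccccn1)=[O:6]>>[CH2:9]=[O:8].FC(F)(F)[C@H:3](c1ccccn1)[OH:6]`? The step drawn here, read from left to right, is an uncatalysed transfer of two hydrogens from an alcohol to a carbonyl group.

Which bonds change, then? The bonds that form are H9-C3 and H8-O6. The bonds that break are H9-C9 and O8-H8. Two further bonds keep their atoms and change in order: C9-O8 rises to a double bond, and C3-O6 drops to a single bond.

What is the molecule that gives up the two hydrogens? It is methanol, `[CH3:9][OH:8]`. C9 carries three hydrogens, H9 among them, and is joined to O8. O8 carries H8. The two atoms that lose a hydrogen are therefore direct neighbours, and the molecule has no other heavy atoms.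

What takes the two hydrogens up? The partner is the ketone `[O:6]=[C:3](c1ccccn1)C(F)(F)F`. C3 is doubly bonded to O6, and its two remaining bonds go to a trifluoromethyl group and to a pyridine ring. That ring has six atoms, one of them nitrogen, and C3 is attached to the ring carbon next to the nitrogen. As drawn, C3 and O6 carry no hydrogen. H9 passes from carbon to carbon, from C9 to C3, and H8 passes from oxygen to oxygen, from O8 to O6.

What stands on the right of the arrow? One product is formaldehyde, `[CH2:9]=[O:8]`, with two hydrogens left on C9. The other is the secondary alcohol `[OH:6][C@@H:3](c1ccccn1)C(F)(F)F`. Its C3 now bears four different groups, with the former H9 and the hydroxyl group as the new arrivals, and it is drawn as one enantiomer.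

Barriers from the separated molecules, in electronic energy, in the gas phase, on geometries optimised at B3LYP-D3(BJ)/def2-SVP. This step's barrier is 27.4 kcal/mol at M06-2X/def2-TZVP and 28.5 kcal/mol at ωB97M-V/def2-TZVP: it moves by +1.1 kcal/mol. In its class, 123 steps computed alike, the same change comes to +1.3 kcal/mol in the median and to between +1.0 kcal/mol and +1.6 kcal/mol in eight of ten: this step lies inside that span. A next step of this class computed alike: its barrier at M06-2X/def2-TZVP plus the class's median, give or take 0.3 kcal/mol, is what to expect at ωB97M-V/def2-TZVP: it held in eight of ten or more of these steps. For this step the sum is 28.7 kcal/mol and the barrier at ωB97M-V/def2-TZVP 28.5 kcal/mol: 0.2 kcal/mol apart, within the allowance; without the median added the miss is 1.1 kcal/mol; this step is one of the 123 steps counted.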